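Question: trace the step `COc1c[c:3]([N:7]=[N+:6]=[N-:5])[n:8]cn1>>COc1c[c:3]2[n:7][n:6][n:5][n:8]2cn1` along its path, and state where the transition state lies and how high the barrier is.

Answer. The reactant holds one six-membered ring with two ring nitrogens and two substituents. Going round that ring from C3, one meets N8, a carbon with hydrogen, the other ring nitrogen, the carbon that bears the methoxy group, and another carbon with hydrogen, which closes back onto C3. C3 carries the azide group through N7, so the azide chain sits on the carbon right next to N8. N8 itself bears no substituent. Along the chain, N6 stands between N7 and N5, N6 with a formal plus charge and N5, the open end, with a formal minus charge. The methoxy group stands one ring carbon away from C3. In the reactant, C3-N7 is drawn as a single bond and N6-N5 as a double bond. N5 and N8 are unbonded there; the route from one to the other runs through N6, N7 and C3. On the product side, N5 is bonded to N8, so one new bond, N8-N5, forms. The product carries a five-membered ring fused to the six-membered one, and it is drawn with no formal charges. The new ring holds four nitrogens and one carbon.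

As drawn, from left to right, this step is an azide-tetrazole ring closure.

Barriers are counted from the minimum at the reactant end of the path; unless something else is named they are given in electronic energy, in the gas phase, at B3LYP-D3(BJ)/def2-SVP. By bond order is meant the Wiberg bond order in the IAO basis. The path has a single stage.

Where does the transition state lie? The transition state comes at 52% of the stretch of the path in which the bonds change. How far has the bond change come there? Judged by how far the bond change has come at the transition state, 41% (under 40% early, over 60% late), the transition state is central; the per cent of the stretch says where it lies on the way, which is another measure.

The bond to look at is N8-N5. 51% into the stretch of the path in which the bonds change, the electronic energy at B3LYP-D3(BJ)/def2-SVP in the gas phase stands at 22.4 kcal/mol above the minimum at the reactant end of the path; N8-N5 is 1.95 Å long (bond order 0.46). How high is the barrier? The step has a barrier in electronic energy above the minimum at the reactant end of the path at B3LYP-D3(BJ)/def2-SVP in the gas phase that comes to 22.4 kcal/mol. Beside it stands a barrier in electronic energy above the minimum at the reactant end of the path at ωB97M-V/def2-TZVP//B3LYP-D3(BJ)/def2-SVP in the gas phase that comes to 22.0 kcal/mol.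

Where on the stretch is N8-N5 half changed? N8-N5 is half changed at 60% of the stretch of the path in which the bonds change.

Look again at N5 and N8. 74% into the stretch of the path in which the bonds change, the electronic energy at B3LYP-D3(BJ)/def2-SVP in the gas phase stands at 19.7 kcal/mol above the minimum at the reactant end of the path; N8-N5 is 1.70 Å long (bond order 0.75). At 74% of that stretch the path is not yet at its end: the energy there lies 12.2 kcal/mol above the minimum at the product end of the path. The calculation gives a 7.5 kcal/mol reaction energy in electronic energy between the minima at the two ends of the path at B3LYP-D3(BJ)/def2-SVP in the gas phase.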